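Which bonds change in `C[Si](C)(C)C[C:4]1=[CH:2][CH2:3][O:9][S@:1](=O)[CH2:6]1>>C[Si](C)(C)C[C:4]([CH:2]=[CH2:3])=[CH2:6].O=[S:1]=[O:9]`, and what does the barrier of this step say for a next step of its class?

C6-S1 and C3-O9 have to be broken; C6-C4, C2-C3 and O9-S1 each rise to a double bond, and C4-C2 drops to a single bond. As drawn, from left to right, this step is a retro-hetero-Diels-Alder loss of sulfur dioxide from a sultine to a diene.

The reactant `C[Si](C)(C)C[C:4]1=[CH:2][CH2:3][O:9][S@:1](=O)[CH2:6]1` is a six-membered ring, and going round it one meets C4, C2, C3, O9, S1 and C6 in turn. The ring holds one carbon-carbon double bond, C4-C2. C2 bears one hydrogen, while C3 and C6 bear two hydrogens each. C3 is joined to C2 and C6 to C4, so each of the two bonds to be broken starts from a ring carbon directly attached to the alkene. The sulfur S1 sits in the ring between C6 and O9. It also carries an oxygen outside the ring, drawn with a double bond, and as drawn S1 is a stereocentre. C4 carries the one side chain on the ring's carbons: a methylene group attached to a silicon that bears three methyl groups. That side chain is a spectator in the list of changing bonds.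

Breaking the ring at two places gives two molecules. The diene `[CH2:3]=[CH:2][C:4](=[CH2:6])C[Si](C)(C)C` has new double bonds at C6-C4 and C2-C3, with methylene ends at C6 and C3, and C4 still bears the silyl-substituted side chain. Sulfur dioxide `O=[S:1]=[O:9]` has S1 doubly bonded to O9 and to the oxygen that stood outside the ring, and its sulfur is a stereocentre no longer.

The geometries come from B3LYP-D3(BJ)/def2-SVP; the barriers, electronic energies in the gas phase, count from the reactant at its lowest located minimum. This step's barrier is 20.0 kcal/mol at B3LYP-D3(BJ)/def2-SVP and 14.4 kcal/mol at B3LYP-D3(BJ)/def2-TZVP: it moves by -5.6 kcal/mol. The class's own record, 78 steps computed alike: a median move of -4.6 kcal/mol, eight of ten from -5.3 kcal/mol to -3.2 kcal/mol: this step lies under the lower end of that span. What to allow for on a next step of this class computed alike: 1.4 kcal/mol around the barrier at B3LYP-D3(BJ)/def2-SVP with the class's median added, as in eight of ten or more of these steps. On this step itself 20.0 kcal/mol with the median added gives 15.4 kcal/mol, 1.0 kcal/mol from the 14.4 kcal/mol at B3LYP-D3(BJ)/def2-TZVP: within that allowance.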